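`COC[C:4]#[N+:5][N-:3][C:8]1=[C:1]([CH3:6])CCCC1`

Which number is the barrier of this step, when one saddle point can be quoted as several?

Begin with the drawing. C4, the nitrile carbon, carries a methoxymethyl group and is joined to N5, which bears the plus charge; N3 beside it bears the minus charge. N3 is bonded to C8, a member of a six-membered ring, and C8 is doubly bonded to C1. C1 carries the methyl carbon C6, and H6 is one of its hydrogens. Here is the step: `COC[C:4]#[N+:5][N-:3][C:8]1=[C:1]([CH3:6])CCCC1>>COC/[CH:4]=[N:5]/[N:3]=[C:8]1/CCCC[C:1]1=[CH2:6]`. H6-C4 forms and H6-C6 breaks. In the same step C6-C1 rises to a double bond, C8-N3 rises to a double bond, C4-N5 drops from a triple to a double bond and C1-C8 drops to a single bond.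

The step drawn here, read from left to right, is a [1,6] shift of hydrogen from a methyl group, cis to the dipole on the far carbon of the vinyl group, to the nitrile carbon of an N-vinyl nitrile imine, giving an azine. This shift is one of two rival steps of this nitrile imine, and this calculation does not show it to beat the other, ring closure to a 4H-pyrazole.

How high is the saddle point, and how does that figure move with the kind of energy, the level and the medium? Start with one convention. The setting, unless another is named: electronic energy, ωB97M-V/def2-TZVP//B3LYP-D3(BJ)/def2-SVP, the gas phase, with a barrier measured from the reactant at its lowest located minimum. For the climb to the saddle point, the calculation finds a 28.2 kcal/mol barrier at ωB97M-V/def2-TZVP//B3LYP-D3(BJ)/def2-SVP in the gas phase, in electronic energy, above the reactant at its lowest located minimum.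

Now go from one kind of energy to the next. Zero-point energy brings a 25.1 kcal/mol barrier at ωB97M-V/def2-TZVP//B3LYP-D3(BJ)/def2-SVP in the gas phase, in electronic energy with zero-point energy, above the reactant at its lowest located minimum. The enthalpy of activation is the enthalpy of the saddle point minus that of the reactant, which is the electronic difference with vibrational and thermal terms included. Here the step has a 24.3 kcal/mol barrier at ωB97M-V/def2-TZVP//B3LYP-D3(BJ)/def2-SVP in the gas phase, in enthalpy, above the reactant at its lowest located minimum. Free energy gives a 26.0 kcal/mol barrier at ωB97M-V/def2-TZVP//B3LYP-D3(BJ)/def2-SVP in the gas phase, in free energy (harmonic, 1 atm), above the reactant at its lowest located minimum. With the other standard state, the figure is a 26.0 kcal/mol barrier at ωB97M-V/def2-TZVP//B3LYP-D3(BJ)/def2-SVP in the gas phase, in free energy (harmonic, 1 M), above the reactant at its lowest located minimum. Treating the low modes brings a 25.8 kcal/mol barrier at ωB97M-V/def2-TZVP//B3LYP-D3(BJ)/def2-SVP in the gas phase, in free energy (low modes after Grimme, 1 atm), above the reactant at its lowest located minimum. The standard state of a mole per litre then gives a 25.8 kcal/mol barrier at ωB97M-V/def2-TZVP//B3LYP-D3(BJ)/def2-SVP in the gas phase, in free energy (low modes after Grimme, 1 M), above the reactant at its lowest located minimum.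

What about other levels on the same geometries? In the calculation, one set of structures, the saddle point and the minima on both sides as optimised at B3LYP-D3(BJ)/def2-SVP, gives a barrier in electronic energy above the reactant at its lowest located minimum in the gas phase of 26.7 kcal/mol at B3LYP-D3(BJ)/def2-SVP, 25.7 kcal/mol at PBE0-D3(BJ)/def2-SVP, 26.8 kcal/mol at ωB97X-D/6-311+G(d,p), 27.9 kcal/mol at ωB97X-D/def2-TZVP and 28.2 kcal/mol at ωB97M-V/def2-TZVP. Set against the level of the geometries, the first comparison runs like this: from B3LYP-D3(BJ)/def2-SVP to PBE0-D3(BJ)/def2-SVP//B3LYP-D3(BJ)/def2-SVP the barrier, counted from the reactant at its lowest located minimum, moves by 1.0 kcal/mol: the two values count as about the same; both barriers are in electronic energy in the gas phase. Next, from B3LYP-D3(BJ)/def2-SVP to ωB97X-D/6-311+G(d,p)//B3LYP-D3(BJ)/def2-SVP the barrier, counted from the reactant at its lowest located minimum, moves by 0.1 kcal/mol: the two values count as about the same; both barriers are in electronic energy in the gas phase. Then, from B3LYP-D3(BJ)/def2-SVP to ωB97X-D/def2-TZVP//B3LYP-D3(BJ)/def2-SVP the barrier, counted from the reactant at its lowest located minimum, rises by 1.2 kcal/mol; both barriers are in electronic energy in the gas phase.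

Last, the medium. For acetonitrile, at B3LYP-D3(BJ)/def2-SVP, in electronic energy, a conductor-like polarizable continuum model of acetonitrile in place of the gas phase moves the barrier, counted from the reactant at its lowest located minimum, by 0.8 kcal/mol: the two values count as about the same, and at B3LYP-D3(BJ)/def2-SVP, in electronic energy, the SMD (solvation model based on density) continuum model of acetonitrile in place of the gas phase moves the barrier, counted from the reactant at its lowest located minimum, by 0.2 kcal/mol: the two values count as about the same. For toluene, at B3LYP-D3(BJ)/def2-SVP, in electronic energy, a conductor-like polarizable continuum model of toluene in place of the gas phase moves the barrier, counted from the reactant at its lowest located minimum, by 0.4 kcal/mol: the two values count as about the same, and at B3LYP-D3(BJ)/def2-SVP, in electronic energy, the SMD (solvation model based on density) continuum model of toluene in place of the gas phase moves the barrier, counted from the reactant at its lowest located minimum, by 0.5 kcal/mol: the two values count as about the same.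

Where does the step lead? It ends at the azine `C=C1CCCC/C1=N/N=C/COC`. The step has a -19.7 kcal/mol reaction energy at B3LYP-D3(BJ)/def2-SVP in the gas phase, in electronic energy, between the minima at the two ends of the path. It also has a -24.3 kcal/mol reaction energy at ωB97M-V/def2-TZVP//B3LYP-D3(BJ)/def2-SVP in the gas phase, in electronic energy, between the minima at the two ends of the path.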